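Take nothing from a drawing that the drawing does not show. At the reactant end of the path lie two separate molecules. One is `[CH2:7]=[S+:9][O-:3]`: C7 is doubly bonded to S9, S9 carries the positive formal charge, and O3, bonded to S9, carries the negative one. The other is `C/[CH:5]=[CH:2]\C=O`: C2 and C5 share a double bond, C5 bears a methyl group and C2 bears a formyl group. The step as drawn is `[CH2:7]=[S+:9][O-:3].C/[CH:5]=[CH:2]\C=O>>C[C@H:5]1[O:3][S:9][CH2:7][C@H:2]1C=O`. As drawn, from left to right, this step is a 1,3-dipolar cycloaddition of a sulfine (a thiocarbonyl oxide) to an alkene.

Now read the product side atom by atom. Two bonds form, C7-C2 and O3-C5, and they close a ring of five atoms: C2, C5, O3, S9 and C7. The methyl group stays on C5 and the formyl group stays on C2. C7-S9 drops to a single bond, and C2-C5 drops to a single bond. S9-O3 is drawn single on both sides. So far, all of this is drawing. The distances between the reacting atoms, the place of the transition state on the path and the height of the barrier are all still open, and a sceptic wants each of them answered. The transition state on this path is endo, and the carbonyl group on C2 is s-cis.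

Two conventions need stating. Unless something else is named, an energy here is an electronic energy at B3LYP-D3(BJ)/def2-SVP in the gas phase, and a barrier is counted from the complex of the two partners. Also, by bond order is meant the Wiberg bond order in the IAO basis, by charge the IAO charge.

Take the pair C7 and C2 and the pair O3 and C5. Where do these atoms stand at the opening of the stretch in which the bonds change? 1% into the stretch of the path in which the bonds change, the electronic energy at B3LYP-D3(BJ)/def2-SVP in the gas phase stands at 3.7 kcal/mol above the complex of the two partners; C7-C2 is 2.86 Å long (bond order 0.04), O3-C5 is 2.50 Å long (0.07).

Turn now to the transition state. Where does it lie? The transition state comes at 45% of the stretch of the path in which the bonds change. Judged by how far the bond changes have come, the transition state is early. Along the path the bonds change in one stage.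

How high is the climb to it? The calculation assigns it a 12.9 kcal/mol barrier in electronic energy above the complex of the two partners at B3LYP-D3(BJ)/def2-SVP in the gas phase. Beside that stands a 20.5 kcal/mol barrier in electronic energy above the complex of the two partners at ωB97M-V/def2-TZVP//B3LYP-D3(BJ)/def2-SVP in the gas phase.

Back to the same two pairs of atoms. What lengths and bond orders do C7-C2 and O3-C5 reach at the close of the stretch? 99% into the stretch of the path in which the bonds change, the electronic energy at B3LYP-D3(BJ)/def2-SVP in the gas phase stands at 27.2 kcal/mol below the complex of the two partners; C7-C2 is 1.67 Å long (bond order 0.92), O3-C5 is 1.48 Å long (0.91). At 99% of that stretch the path is not yet at its end: the energy there lies 8.2 kcal/mol above the minimum at the product end of the path. The calculation gives a -35.4 kcal/mol reaction energy in electronic energy between the minima at the two ends of the path at B3LYP-D3(BJ)/def2-SVP in the gas phase. A basis as small as def2-SVP describes oxidised sulfur poorly. On the same geometries the more reliable ωB97M-V/def2-TZVP gives this step a reaction energy of -31.5 kcal/mol.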